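Start with what the drawing carries. The reaction as written is `[CH:1]#[N+:2][NH-:6].Clc1cccc([C:4]#[N:3])c1>>Clc1cccc(-[c:4]2[nH:6][n:2][cH:1][n:3]2)c1`. On the left, one partner is a chain of three atoms, C1, N2 and N6. C1 carries one hydrogen and is joined to N2 by a triple bond, N2 bears the formal positive charge, and N6, at the other terminus, carries one hydrogen and the formal negative charge. These two hydrogens are the only substituents on the chain. The other partner has a cyano group, C4 triple-bonded to N3. C4 is attached to a benzene ring that carries a chlorine atom meta to the cyano group, while N3 is a terminal atom with nothing else on it.

The step drawn here, read from left to right, is a 1,3-dipolar cycloaddition of a nitrile imine to a nitrile.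

The product is a five-membered ring with three nitrogen atoms. Around that ring the atoms run C4, N6, N2, C1, N3, with the chlorophenyl group on C4 and a hydrogen on N6. Two bonds form, C1-N3 and N6-C4. The triple bonds C1-N2 and N3-C4 of the left-hand side both lie inside the ring on the right-hand side. The drawing leaves open the height of the barrier, the place of the transition state and the order in which the new bonds appear.

Read every energy as electronic energy at B3LYP-D3(BJ)/def2-SVP in the gas phase unless the sentence names something else, and every barrier as measured from the complex of the two partners. The bond orders are of Wiberg's kind, in the IAO basis.

The atoms to watch are C1 with N3, and N6 with C4. Once 2% of the stretch of the path in which the bonds change lies behind, the electronic energy at B3LYP-D3(BJ)/def2-SVP in the gas phase has come to 10.4 kcal/mol above the complex of the two partners; C1-N3 measures 2.39 Å (bond order 0.09), N6-C4 measures 2.60 Å (0.06).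

Where does the transition state lie? The transition state comes at 26% of the stretch of the path in which the bonds change.

How far have the forming bonds come at the transition state? Early or late is judged here by the bond orders: on average the two forming bonds have come 18% of their way at the transition state (early under 40%, late over 60%), which makes it early; the place on the way, in per cent of the stretch, is a second measure.

How high is the barrier? The calculation finds a 14.1 kcal/mol barrier at B3LYP-D3(BJ)/def2-SVP in the gas phase, in electronic energy, above the complex of the two partners. Beside it the calculation sets a 15.0 kcal/mol barrier at ωB97M-V/def2-TZVP//B3LYP-D3(BJ)/def2-SVP in the gas phase, in electronic energy, above the complex of the two partners.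

Do C1-N3 and N6-C4 change together or one after the other? Along the path C1-N3 changes before N6-C4. C1-N3 is half changed at 47% of the stretch of the path in which the bonds change, and N6-C4 is half changed at 64% of that stretch. In the calculation, the path runs in one stage.

Return now to C1-N3 and N6-C4. Once 75% of the stretch of the path in which the bonds change lies behind, the electronic energy at B3LYP-D3(BJ)/def2-SVP in the gas phase has come to 28.9 kcal/mol below the complex of the two partners; C1-N3 measures 1.44 Å (bond order 1.14), N6-C4 measures 1.86 Å (0.79).

From the point at 75% of that stretch the energy has 46.8 kcal/mol yet to fall to the minimum at the product end of the path. Across the step as drawn, the calculation gives a reaction energy of -75.7 kcal/mol at B3LYP-D3(BJ)/def2-SVP in the gas phase, in electronic energy, between the minima at the two ends of the path.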